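`CCC[C:6](=[O:3])[CH:8]=[C:5]=[O:2].[CH:10]#[CH:1]>>CCC[c:6]1[o:3][cH:10][cH:1][c:5](=[O:2])[cH:8]1`

`CC(=O)OC[C:6](=[O:3])[CH:8]=[C:5]=[O:2].[CH:10]#[CH:1]>>CC(=O)OC[c:6]1[o:3][cH:10][cH:1][c:5](=[O:2])[cH:8]1`

The two reactions drawn here belong to one class: read from left to right, each is a [4+2] cycloaddition of an alpha-oxoketene with an alkyne to a 4H-pyran-4-one.

Same in both the propyl member and the acetoxymethyl member: acetylene, with C10 and C1 joined by a triple bond, is the partner, and the other molecule carries the four-atom chain O3, C6, C8, C5. In that chain C6 is a ketone carbon double-bonded to O3. C8 bears one hydrogen and links C6 to the ketene carbon C5, which holds O2 by a double bond. Two new bonds form, O3-C10 and C5-C1, and no bond breaks as drawn. O3-C6 drops to a single bond, C8-C5 drops to a single bond, C6-C8 rises to a double bond, and C10-C1 goes from triple to double. Each product is a pyranone, a six-membered ring of five carbons and one oxygen, with an outer ketone oxygen. O3 ends up as the ring oxygen and O2 as the ketone oxygen on C5. The one group that differs sits on C6: a plain propyl chain in the propyl member, and in the acetoxymethyl member an acetoxymethyl group, a methylene carrying an acetate ester through its oxygen. C6 forms no new bond itself. It is bonded directly to O3, which gains the new bond to C10, so the group sits next to a bond-forming atom.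

One set of geometries, from B3LYP-D3(BJ)/def2-SVP, serves both levels; either member's barrier starts from the separated molecules; the numbers compared are electronic energies in the gas phase; no lower barrier is named where the two lie within 1.0 kcal/mol.

At B3LYP/def2-SVP one finds a barrier of 19.7 kcal/mol for the propyl member and of 20.0 kcal/mol for the acetoxymethyl member, a gap of 0.3 kcal/mol: too close to call.

At B3LYP-D3(BJ)/def2-SVP the calculation gives 14.3 kcal/mol for the propyl member and 15.9 kcal/mol for the acetoxymethyl member; between the two lies a gap of 1.6 kcal/mol, the propyl member being the lower.

Going from B3LYP/def2-SVP to B3LYP-D3(BJ)/def2-SVP, the barrier of the propyl member moves by -5.4 kcal/mol, that of the acetoxymethyl member by -4.1 kcal/mol; the acetoxymethyl member's barrier less the propyl member's makes a gap of +0.3 kcal/mol before the change and of +1.6 kcal/mol after, a move of 1.3 kcal/mol.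

For the 299 pairs counted in this class, which 216 reactions make up, barriers move by 5.7 kcal/mol in the median, gaps by 0.3 kcal/mol, each taken without its sign; in eight of ten pairs the gap moves by 0.6 kcal/mol at most; among the 177 pairs with a called gap at B3LYP/def2-SVP the order is the same at B3LYP-D3(BJ)/def2-SVP for 172, the other way round for none and too close to call for 5; the count takes in this pair too.

If a further pair of this class is in question, the gap at B3LYP/def2-SVP stands for the gap at B3LYP-D3(BJ)/def2-SVP, give or take 0.6 kcal/mol in eight cases of ten; against a gap's 0.3 kcal/mol, a barrier's own median move is 5.7 kcal/mol: twice as much or more; none of these numbers says how accurate either level is.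

Worked on this pair: a move of 1.3 kcal/mol, beyond the allowance of 0.6 kcal/mol; the order of the two is too close to call at B3LYP/def2-SVP and called at B3LYP-D3(BJ)/def2-SVP, with the propyl member the lower.

How often such an estimate holds was counted on some computed cases of the class; for further cases it may hold less often.

With the geometries unchanged, a better level, ωB97M-V/def2-TZVP, gives barriers of 22.2 kcal/mol for the propyl member and 22.5 kcal/mol for the acetoxymethyl member. By those values the two barriers are too close to rank.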